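Start with what you can read off the drawing, and take the groups on the reacting atoms before anything else: `CO[C:2]1=[N:5][C@@H:6](c2ccc(Br)cc2)[CH2:1]1>>CO[C:2](/[N:5]=[CH:6]/c1ccc(Br)cc1)=[CH2:1]`. What does C2 carry? A methoxy group, joined through its oxygen. What sits on C6? A para-bromophenyl group and one hydrogen. And C1? Two hydrogens and nothing else, so you can call it a methylene carbon. N5 bears no group at all: in the reactant its only neighbours are C2 and C6.

Now walk around the reactant. It is drawn as a four-membered ring. Going round it you meet C1, C2, N5, C6 and then C1 again, and the one double bond of the ring joins C2 and N5. So the methoxy group stands on a carbon of that double bond, while the para-bromophenyl group stands on C6, a saturated carbon next to the nitrogen. C6 is also the one stereocentre of the reactant, and C1 lies between C2 and C6.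

What does the product look like? It is an open chain, with no ring left apart from the one in the para-bromophenyl group. You read along it from the methylene carbon C1 to C2 with its methoxy group, on to N5, and out to C6 with its para-bromophenyl group and its hydrogen. Two double bonds stand in that chain, C1-C2 and N5-C6, and the single bond C2-N5 links them. C6 is a stereocentre no longer.

The step drawn here, read from left to right, is a four-electron ring opening of a 1-azetine.

So which bonds change? One bond breaks: C1-C6, the ring bond between the methylene carbon and the carbon with the para-bromophenyl group. No bond forms between atoms that were apart in the reactant. C1-C2 rises to a double bond. N5-C6 rises to a double bond. C2-N5 drops to a single bond. That makes four bonds in all: one broken and three that change their order. The methoxy group stays on C2, the para-bromophenyl group stays on C6, and no hydrogen moves from one atom to another.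

How far has C1-C6 come at the saddle point of this step, and where does that place the step among its like?

Counted from the minimum at the reactant end of the path, the energies are electronic, at B3LYP-D3(BJ)/def2-SVP in the gas phase; how far a bond has come is measured by the share made of its change in Wiberg bond order from end to end of the path. The barrier comes to 28.6 kcal/mol, the reaction energy to -1.7 kcal/mol. The saddle point has C1-C6 at 2.16 Å (bond order 0.53). 49%: so far the breaking bond has come at the saddle point; over 284 steps of the class, computed alike, the median is 46%, and the middle eight tenths run from 44% to 50%: this step lies at the upper edge of that span, within a point of its end. Halved at the median of their reaction energies, -6.2 kcal/mol, these steps show a median of 45% at the saddle points of the more downhill half and of 47% in the other half: in this class the bonds have come less far at the saddle points of the more downhill steps; this step is of the less downhill half. Beside two other classes computed alike, from the most downhill on, each with its median reaction energy and the median of how far the bonds have come at its saddle points: 165 steps of the kind a Curtius rearrangement: -47.7 kcal/mol, 35%; 68 steps of the kind a [2+2] cycloaddition of two ketenes to a cyclobutane-1,3-dione: -27.8 kcal/mol, 39%; this step's own class, 284 steps: -6.2 kcal/mol, 46%. Within 4 points of the median of this step's class: there lie eight of ten or more of its steps, and so much a next step of the class has to allow for; less far the more downhill that next step is. On the same geometries the more reliable ωB97M-V/def2-TZVP gives this step a barrier of 33.8 kcal/mol and a reaction energy of +4.9 kcal/mol. In electronic energy the path therefore ends above its start, not below. A path's ends need not be the lowest conformers: between the lowest located minima of the two sides, ωB97M-V/def2-TZVP gives an electronic reaction energy of +1.1 kcal/mol. At ωB97M-V/def2-TZVP the median reaction energy for this step's class would be about -1 kcal/mol in place of -6.2 kcal/mol. At ωB97M-V/def2-TZVP the median reaction energy for the Curtius rearrangement would be about -56 kcal/mol in place of -47.7 kcal/mol.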